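What sits on the reacting atoms? The same partner, `[CH2-:9][N+:7]#[C:2]CC`, serves in both reactions: an ethyl group stands on C2, N7 lies next to it, and C9 is the methylene end. The two alkynes are `C[C:5]#[C:8]CC(=O)OC` and `C[C:5]#[C:8]c1cc(F)cc(F)c1`. Each carries a methyl group on C5. On C8 the first has a (methoxycarbonyl)methyl group and the second a 3,5-difluorophenyl group.

Which bonds must form? The labelled reaction of the first member is `CC[C:2]#[N+:7][CH2-:9].COC(=O)C[C:8]#[C:5]C>>CC[C:2]1=[N:7][CH2:9][C:5](C)=[C:8]1CC(=O)OC`. C2-C8 and C9-C5 are the new bonds, so a ring closes. The product `CC[C:2]1=[N:7][CH2:9][C:5](C)=[C:8]1CC(=O)OC` holds a five-membered ring, and `CC[C:2]1=[N:7][CH2:9][C:5](C)=[C:8]1c1cc(F)cc(F)c1` holds the same ring. The one change stands directly on C8, an atom of the new bond C2-C8.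

What should that change do? The forecaster reasoned that the ester group lies one saturated carbon away from C8 and that it would act on the triple bond only weakly. The forecaster expected the 3,5-difluorophenyl ring to conjugate with the triple bond and to spread the charge and radical character at C8. It thought that the two fluorine atoms would pull the ring further toward acceptor behaviour. The forecaster concluded that the 3,5-difluorophenyl member would have the lower barrier, and it guessed the size of that gap as well.

The setting, unless another is named: electronic energy, ωB97M-V/def2-TZVP//B3LYP-D3(BJ)/def2-SVP, the gas phase, with a barrier measured from the complex of the two partners. The blind forecast that the 3,5-difluorophenyl member would have the lower barrier holds: the barrier in electronic energy above the complex of the two partners at ωB97M-V/def2-TZVP//B3LYP-D3(BJ)/def2-SVP in the gas phase for the (methoxycarbonyl)methyl member, 14.5 kcal/mol, is higher than that for the 3,5-difluorophenyl member, 13.2 kcal/mol. On the size of the gap, the blind forecast of 3.0 kcal/mol for the gap by which the 3,5-difluorophenyl member would lie below the other, both barriers taken in electronic energy above the complex of the two partners at ωB97M-V/def2-TZVP//B3LYP-D3(BJ)/def2-SVP in the gas phase, came out 1.7 kcal/mol too large, which counts as a hit. In the calculation, the barrier in electronic energy above the complex of the two partners at ωB97M-V/def2-TZVP//B3LYP-D3(BJ)/def2-SVP in the gas phase of the 3,5-difluorophenyl member lies 1.3 kcal/mol below that of the (methoxycarbonyl)methyl member.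

What do the two transition states look like? The charges are IAO charges and the bond orders are of Wiberg's kind, in the IAO basis, at B3LYP-D3(BJ)/def2-SVP. The bond at the changed carbon is C2-C8, and its companion is C9-C5. C2-C8 at the transition state of the (methoxycarbonyl)methyl member, 2.46 Å, and C9-C5, 2.49 Å, are about the same. For this member, C9-C5 and C2-C8 are about equally far along at the transition state of the (methoxycarbonyl)methyl member. The other member has its own pair of distances: C2-C8 at the transition state of the 3,5-difluorophenyl member, 2.49 Å, and C9-C5, 2.46 Å, are about the same. Across the pair, the two members are about the same in the C2-C8 distance, the C9-C5 distance and the charge on C8, all at the transition state. On the position along the path, the transition state is early in both members.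

How do the charges on the remaining reacting atoms compare? On the partner's side, the charge on C2 at the transition state of the (methoxycarbonyl)methyl member, 0.04 e, is more negative than that at the transition state of the 3,5-difluorophenyl member, 0.08 e. At the methylene end, the charge on C9 at the transition state of the 3,5-difluorophenyl member, -0.28 e, is more negative than that at the transition state of the (methoxycarbonyl)methyl member, -0.25 e. The alkyne carbon that bears the methyl group appears as C5 with a charge of -0.07 e at the transition state of the (methoxycarbonyl)methyl member, and in the other member as C5 with a charge of -0.05 e at the transition state of the 3,5-difluorophenyl member.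

Where does the step end? Both paths close at their ring products, and the reaction energy in electronic energy between the minima at the two ends of the path at ωB97M-V/def2-TZVP//B3LYP-D3(BJ)/def2-SVP in the gas phase for the (methoxycarbonyl)methyl member, -91.5 kcal/mol, is lower than that for the 3,5-difluorophenyl member, -89.8 kcal/mol.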